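Which groups sit on or next to the reacting atoms? The drawing of the step is `C[c:5]1[n:3][n:9][n:7](-c2ccncc2)[n:1]1>>C[C:5]#[N+:1][N-:7]c1ccncc1.[N:3]#[N:9]`. On the left, the reactant carries two substituents. A methyl group sits on C5. A pyridine ring sits on N7, joined to it through the ring carbon opposite the pyridine nitrogen. N1, N3 and N9 are bare ring nitrogens, each bonded to two ring neighbours and to nothing else.

How are these atoms linked? The five-membered ring runs from C5 to N3, on to N9 and N7, then to N1 and back to C5. C5 therefore has N3 and N1 as neighbours, and N7 has N9 and N1. The two substituted atoms are separated by N1 alone on one side of the ring, and by the pair N3 and N9 on the other.

What stands on the right? The two products are `C[C:5]#[N+:1][N-:7]c1ccncc1` and `[N:3]#[N:9]`.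

As drawn, from left to right, this step is a loss of dinitrogen from a 2,5-disubstituted tetrazole to a nitrile imine.

Which bonds have to change? Two ring bonds break, C5-N3 and N7-N9, and the ring opens at both places. The pair N3 and N9 leaves as one molecule, keeping the link that it already had in the ring. N9-N3 rises to the triple bond of dinitrogen. No bond forms between atoms that were unconnected in the reactant.

What becomes of the other three ring atoms? C5, N1 and N7 stay linked as an open chain with N1 in the middle. C5-N1 rises to the triple bond drawn in the nitrile imine. N1 stays bonded to N7, and it is now the one nitrogen neighbour of C5.

Where do the substituents end up? The methyl group stays on C5 and the pyridine ring stays on N7, so each stands at one end of the chain. Dinitrogen carries neither of them. None of the bonds within the pyridine ring or the methyl group stands among those that change.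

Where do the formal charges appear? The reactant is drawn without any. In the nitrile imine, N1 carries a formal positive charge and N7, the atom bearing the pyridine ring, a formal negative charge.

How far a bond has come means the share that it has made of its change in Wiberg bond order between the path's two ends; energies are electronic, at B3LYP-D3(BJ)/def2-SVP, in the gas phase, counted from the minimum at the reactant end of the path. This step's barrier is 37.4 kcal/mol and its reaction energy +16.0 kcal/mol. The saddle point in numbers: C5-N3 1.77 Å (bond order 0.54) and N7-N9 2.19 Å (bond order 0.31).

At the saddle point the two breaking bonds have come 67% of their way on the mean; its class, 74 steps computed alike, has a median of 68%, with eight of ten from 67% to 71%: this step lies at the lower edge of that span, within a point of its end. Up to a reaction energy of +20.4 kcal/mol, their median, these steps make up the less uphill half, with saddle points at a median of 68%; the other half at 69%: within a point of each other: in this class the two halves do not part; this step is of the less uphill half. Its class beside two others computed alike, in the order of their median reaction energies; each gives that median and the median of how far the bonds have come at the saddle points: 196 steps of the kind a retro-Diels-Alder loss of dinitrogen from the bicyclic adduct of an azine and an alkene: -35.2 kcal/mol, 39%; 36 steps of the kind a transfer of two hydrogens from an amine borane to an imine: -19.1 kcal/mol, 38%; this step's own class, 74 steps: +20.4 kcal/mol, 68%. Eight of ten or more of the steps of this step's class keep within 3 points of its median; allow for as much on a next step of the class.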